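What is formed in `FC(F)(F)[C:4]([CH:7]=[C:5]=[O:10])=[O:3].Cl[C:6]#[CH:1]>>FC(F)(F)[c:4]1[cH:7][c:5](=[O:10])[cH:1][c:6](Cl)[o:3]1`, and which bonds are new there?

In the oxoketene `FC(F)(F)[C:4]([CH:7]=[C:5]=[O:10])=[O:3]`, the ketone carbon C4 bears a trifluoromethyl group and the oxygen O3. Its neighbour C7 carries one hydrogen and links C4 to the ketene carbon C5, which is double-bonded to O10. In the alkyne `Cl[C:6]#[CH:1]`, a triple bond joins C6, which bears the chlorine, to C1, which bears one hydrogen.

As drawn, from left to right, this step is a [4+2] cycloaddition of an alpha-oxoketene with an alkyne to a 4H-pyran-4-one.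

The product, `FC(F)(F)[c:4]1[cH:7][c:5](=[O:10])[cH:1][c:6](Cl)[o:3]1`, is a six-membered ring holding one oxygen atom. Two bonds are new: O3-C6 joins the ketone oxygen to the chlorine-bearing alkyne carbon, and C5-C1 joins the ketene carbon to the hydrogen-bearing alkyne carbon. No bond between two atoms is gone, and no atom leaves either molecule. Among the bonds already present, O3-C4 drops to a single bond. C7-C5 drops to a single bond as well. C4-C7 rises to a double bond. C6-C1 drops from a triple to a double bond. Both ring neighbours of O3 carry a substituent: C4 the trifluoromethyl group and C6 the chlorine.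

Reaction energies are differences between the separate, relaxed molecules of the two sides; one set of geometries, optimised at B3LYP-D3(BJ)/def2-SVP, serves both levels; electronic energies in the gas phase are used throughout. From B3LYP-D3(BJ)/def2-SVP to ωB97M-V/def2-TZVP this step's reaction energy goes from -66.7 kcal/mol to -61.4 kcal/mol; the shift is +5.3 kcal/mol. Over 277 counted steps of this class, the median shift is +6.0 kcal/mol, with eight of ten between +4.5 kcal/mol and +7.2 kcal/mol; this step is among those counted and lies inside that span. With a further step of this class in hand, the class's rule gives that step's reaction energy at ωB97M-V/def2-TZVP as the one at B3LYP-D3(BJ)/def2-SVP plus 6.0 kcal/mol, with a margin of 1.5 kcal/mol (how far that span reaches from its median); that margin is on the change of level alone. Applied to this step, the rule turns -66.7 kcal/mol into -60.7 kcal/mol (plus 6.0 kcal/mol), against -61.4 kcal/mol at ωB97M-V/def2-TZVP; the two values lie 0.7 kcal/mol apart, inside the margin.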